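The forecaster could see the structures and the bonds that change. It could see no number of the calculation. I start from the same place and write the step down: `C/[CH:9]=[C:2](/CN)[NH2:4].C[CH:8]=[CH2:1]>>[H]/[N:4]=[C:2](/CN)[CH:9](C)[CH:8](C)[CH3:1]`. Partner A is `C/[CH:9]=[C:2](\[NH2:4])CN`, which bears C2, H4, N4 and C9, and partner B is `[CH2:1]=[CH:8]C`, which bears C1 and C8.

I read the drawing. C2 carries N4, the aminomethyl group and a double bond to C9, and C9 carries a methyl group. C8 carries a methyl group and a double bond to C1. Two bonds form: C9-C8 and C1-H4. One breaks: N4-H4. C2-N4 rises to a double bond, C9-C2 drops to a single bond, and C8-C1 drops to a single bond. The reacting atoms H4, N4, C2, C9, C8 and C1 make a ring of six.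

Now the forecast. The forecaster pictured C9 attacking C8 while H4 moved from N4 to C1. The forecaster judged partner B a poor partner for this, with no electron-withdrawing group on it. It reasoned that the nitrogen lone pair should make C9 nucleophilic enough to attack. It thought that N4-H4 should break more easily than a carbon-hydrogen bond would. The forecaster concluded that the barrier above the complex should land at one figure between these pulls. For the geometry, H4 would stand roughly midway, with C1-H4 still clearly stretched. The forecaster expected C9-C8 to be long and only partly formed. It reasoned that the energy released should pull the transition state toward the reactants, and that the coupled hydrogen transfer should keep it near the middle. The forecaster concluded that the transition state would be central.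

Now the calculation, and I take the orbitals. Which pairing has the narrow gap? The gap from the HOMO of partner A to the LUMO of partner B at B3LYP-D3(BJ)/def2-SVP, 5.9 eV, is smaller than the gap from the HOMO of partner B to the LUMO of partner A at B3LYP-D3(BJ)/def2-SVP, 7.9 eV. Next I need charges and bond orders, so I fix their meaning: the charges are IAO charges and the bond orders are of Wiberg's kind, in the IAO basis, at B3LYP-D3(BJ)/def2-SVP. Charge moves between the partners: partner A has given up 0.05 e of charge at the transition state, and partner B has taken up 0.05 e of charge at the transition state. On the receiving end of H4, I note -0.31 e on C1 at the reactant end of the path and -0.41 e on C1 at the transition state.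

On to the geometry. The bond that breaks opens with an N4-H4 distance of 1.02 Å at the reactant end of the path and reaches an N4-H4 distance of 1.31 Å at the transition state. At the receiving carbon I find a C1-H4 distance of 1.39 Å. The forecast of 1.50 Å for C1-H4 came out 0.11 Å too long. The carbon-carbon contact comes next, with a C9-C8 distance of 2.31 Å. The forecast of 2.20 Å for C9-C8 came out 0.11 Å too short, which counts as a hit.

How far have the bonds come? I read C1-H4 with a bond order of 0.45 and N4-H4 with a bond order of 0.45. N4-H4 and C1-H4 are about equally far along at the transition state. Then the bond order of C1-H4 at the transition state, 0.45, is larger than that of C9-C8, 0.36. I commit to the overall figure: the three forming and breaking bonds have made 45% of their change in bond order on average at the transition state. The blind forecast that the transition state would be central holds: the transition state is central.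

Now the energies, and I fix how they count: barriers are counted from the complex of the two partners; unless something else is named they are given in electronic energy, in the gas phase, at ωB97M-V/def2-TZVP//B3LYP-D3(BJ)/def2-SVP. The step as a whole comes to a reaction energy of -24.5 kcal/mol in electronic energy between the minima at the two ends of the path at ωB97M-V/def2-TZVP//B3LYP-D3(BJ)/def2-SVP in the gas phase. I split the climb into distortion and interaction. The 44.5 kcal/mol of electronic energy to distort partner A, the 17.0 kcal/mol of electronic energy to distort partner B and the electronic interaction energy of -30.4 kcal/mol between them add up to the barrier of 31.1 kcal/mol in electronic energy above the separated molecules at B3LYP-D3(BJ)/def2-SVP in the gas phase. For the height itself, the calculation gives a barrier in electronic energy above the complex of the two partners at ωB97M-V/def2-TZVP//B3LYP-D3(BJ)/def2-SVP in the gas phase that comes to 40.5 kcal/mol. The blind forecast of 31.0 kcal/mol for the barrier in electronic energy above the complex of the two partners at ωB97M-V/def2-TZVP//B3LYP-D3(BJ)/def2-SVP in the gas phase came out 9.5 kcal/mol too low.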